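The forecaster could see the structures, the bonds that change, the level and the medium, and it could see no number of the calculation. The reaction as drawn is `O=[c:2]1[o:3][n:5][c:4](-[c:7]2ccc(-c3ccccc3)o2)[o:6]1>>O=[C:2]=[O:3].c1ccc(-c2cc[c:7]([N:5]=[C:4]=[O:6])o2)cc1`.

The step drawn here, read from left to right, is a loss of carbon dioxide from a dioxazolone to an isocyanate (the Lossen type).

In `O=[c:2]1[o:3][n:5][c:4](-[c:7]2ccc(-c3ccccc3)o2)[o:6]1` a five-membered ring holds two carbons, two oxygens and one nitrogen, and a furan hangs on one of the ring carbons. The other ring carbon carries a carbonyl oxygen outside the ring, and the far side of the furan bears a phenyl group. In the labels of the drawing, C2 stands between O3 and O6, and C4 stands between N5 and O6. The furan is attached to C4 through its carbon C7. On going to the products, C7-N5 forms, while C7-C4, N5-O3 and C2-O6 break. C2 leaves with O3 and its carbonyl oxygen as carbon dioxide, `O=C=O`. N5, C4 and O6 remain as the isocyanate `[O:6]=[C:4]=[N:5][c:7]1ccc(-c2ccccc2)o1`, in which the furan sits on N5.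

The forecaster reasoned that the weak nitrogen-oxygen bond would be the trigger. It reasoned that cleavage of this bond would leave N5 deficient in electrons. It expected the electron-rich furan to feed electrons into that vacancy. The forecaster judged that this help would put the barrier somewhat below that of simple alkyl cases. The forecaster thought that carbon dioxide and a conjugated isocyanate would supply a very large driving force. It concluded that the transition state should be early and reactant-like. The forecaster pictured C2-O6 as stretched past a normal single bond and still unbroken. It expected C7-C4 to be only slightly elongated from its resting value.

The calculation now takes over from the structures. The path has a single stage, and the transition state has a single imaginary frequency of 456i cm-1.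

The energies come next. For these, barriers are counted from the minimum at the reactant end of the path; unless something else is named they are given in free energy (harmonic, 1 M), in the gas phase, at ωB97M-V/def2-TZVP//B3LYP-D3(BJ)/def2-SVP. On the geometries optimised at B3LYP-D3(BJ)/def2-SVP, the saddle point's and those of the minima on both sides, the barrier in free energy (harmonic, 1 M) above the minimum at the reactant end of the path in the gas phase comes to 35.3 kcal/mol at B3LYP-D3(BJ)/def2-SVP, 31.3 kcal/mol at B3LYP-D3(BJ)/def2-TZVP, 37.3 kcal/mol at ωB97X-D/6-311+G(d,p), 40.1 kcal/mol at ωB97X-D/def2-TZVP and 39.2 kcal/mol at ωB97M-V/def2-TZVP. The blind forecast of 30.0 kcal/mol for the barrier in free energy (harmonic, 1 M) above the minimum at the reactant end of the path at ωB97M-V/def2-TZVP//B3LYP-D3(BJ)/def2-SVP in the gas phase came out 9.2 kcal/mol too low. The step comes with a reaction energy of -49.1 kcal/mol in free energy (harmonic, 1 M) between the minima at the two ends of the path at ωB97M-V/def2-TZVP//B3LYP-D3(BJ)/def2-SVP in the gas phase.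

Geometry is the next question, beginning with the link between the furan and the ring. The optimised structures have a C7-C4 distance of 1.44 Å at the reactant end of the path and a C7-C4 distance of 1.49 Å at the transition state. The forecast of 1.58 Å for C7-C4 came out 0.09 Å too long, which counts as a hit. Inside the ring, the path runs from a C2-O6 distance of 1.38 Å at the reactant end of the path to a C2-O6 distance of 1.95 Å at the transition state. The forecast of 1.70 Å for C2-O6 came out 0.25 Å too short. The other ring bond that breaks has an N5-O3 distance of 1.41 Å at the reactant end of the path and an N5-O3 distance of 1.96 Å at the transition state. The bond that forms at the furan carbon stands with a C7-N5 distance of 2.08 Å and a C7-N5 distance of 1.36 Å at the product end of the path.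

The motion at the saddle point can be read from the imaginary mode. Of the stretching of the four forming and breaking bonds in the imaginary mode, N5-O3 makes up 43%, and of the stretching of the four forming and breaking bonds in the imaginary mode, C2-O6 makes up 35%. Of the stretching of the four forming and breaking bonds in the imaginary mode, C7-N5 makes up 22%, and of the stretching of the four forming and breaking bonds in the imaginary mode, C7-C4 makes up 0%.

The electronic description comes from another pair of quantities. For these, charges are IAO charges and bond orders are Wiberg bond orders in the IAO basis, at B3LYP-D3(BJ)/def2-SVP. The ring oxygen bonded to nitrogen carries -0.21 e on O3 at the reactant end of the path and -0.33 e on O3 at the transition state. The ring oxygen bonded to both carbons carries -0.29 e on O6 at the reactant end of the path and -0.44 e on O6 at the transition state.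

The bond orders come next. Within the ring, the transition state has N5-O3 with a bond order of 0.34 and C2-O6 with a bond order of 0.30. Beside them stand C4-O6 with a bond order of 1.43 and O3-C2 with a bond order of 1.62. Around the furan carbon, the same structure has C7-N5 with a bond order of 0.22 and C7-C4 with a bond order of 0.90.

Progress along each bond can be stated directly. N5-O3 has covered 66% of the way to its product bond order, and C2-O6 has covered 69% of the way to its product bond order. C7-N5 has covered 19% of the way to its product bond order, and C7-C4 has covered 18% of the way to its product bond order. On average the four forming and breaking bonds stand at 43% of their change in bond order. The blind forecast that the transition state would be early does not hold: this is a central transition state.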